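`COC(=O)C[N+:1]([BH3-:4])=[C:3](C)C`

H4-C3 forms in the reaction `COC(=O)C[N+:1]([BH3-:4])=[C:3](C)C>>COC(=O)C[N:1]([BH2:4])[CH:3](C)C`. B4-H4 breaks in the same step. As drawn, from left to right, this step is a hydride shift from boron to carbon in the Lewis adduct of a borane and an imine. The step starts from the Lewis adduct of the borane and the imine, and the B-N bond stays; the saddle point and the path are computed here for that adduct alone, in the gas phase.

What is the starting molecule? It is `[BH3-:4][N+:1](CC(=O)OC)=[C:3](C)C`. Boron B4 carries three hydrogens, H4 among them, and one bond to N1. The drawing puts a formal negative charge on B4 and a formal positive charge on N1.

What sits at the other reacting atoms? N1 is bound to B4, doubly to C3, and to a methylene carbon that leads to a methyl ester group. C3 carries two methyl groups and, in the reactant, no hydrogen.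

What does the product look like? It is `[BH2:4][N:1](CC(=O)OC)[CH:3](C)C`. C3 now has the former H4 as a new bond, and its four neighbours are the former H4, N1 and the two methyl groups. C3-N1 drops to a single bond. B4 carries two hydrogens, and both formal charges are gone.

Every barrier here is an electronic energy at B3LYP-D3(BJ)/def2-SVP; the structures are the gas-phase ones throughout, and a solvent model is laid on them in single-point calculations; a barrier is counted from the reactant at its lowest located minimum. In the gas phase this step's barrier is 26.0 kcal/mol; in a conductor-like polarizable continuum model of acetonitrile it is 29.6 kcal/mol, a shift of +3.6 kcal/mol with the change of medium. Across the 108 steps counted in this class, the barrier shifts by a median of +2.7 kcal/mol, in eight of ten steps by +1.9 kcal/mol to +3.3 kcal/mol; this step is one of the counted; it lies above that span. When a further step of the class is taken up, the estimate of the barrier in the conductor-like model of acetonitrile is the value in the gas phase plus 2.7 kcal/mol, in most cases within 0.8 kcal/mol, the farthest that the span runs from its median; the margin takes up the spread of the shift: how near a continuum model comes to a real solvent is another matter. Carried out on this step, the rule gives 26.0 kcal/mol plus 2.7 kcal/mol, that is 28.7 kcal/mol, beside 29.6 kcal/mol computed in the conductor-like model of acetonitrile; the two lie 0.9 kcal/mol apart, outside the margin; with nothing added the gap would be 3.6 kcal/mol.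

How often such an estimate holds was counted on some computed cases of the class; for further cases it may hold less often.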